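`[Pd+:5](<-[P:2](C)(C)C)([CH2:6][CH2:3]c1c([nH]c(c1)C(N[C@H]1CCc2c(sc(N)n2)C1)=O)Cl)<-[P:1](C)(C)C`

Start with the organic partner: an alkyl chain held on Pd5 through its end carbon, C6. Its neighbour C3 carries H3 and a pyrrole ring, with chlorine on the ring carbon between the attachment point and the ring nitrogen. On the far side of that nitrogen, an amide leads to a saturated ring fused to an aminothiazole. Here is the step: `[Pd+:5](<-[P:2](C)(C)C)([CH2:6][CH2:3]c1c([nH]c(c1)C(N[C@H]1CCc2c(sc(N)n2)C1)=O)Cl)<-[P:1](C)(C)C>>[PdH+:5]<-1(<-[P:1](C)(C)C)(<-[CH:3](c2cc(C(N[C@H]3CCc4nc(sc4C3)N)=O)[nH]c2Cl)=[CH2:6]1)<-[P:2](C)(C)C`

The change drawn is a beta-hydride elimination at cationic palladium. The ligands of Pd5 at the start include two trimethylphosphine ligands. Though it is not drawn, at the start H3 and C3 are already held by Pd5, an agostic contact. In the drawing Pd5-H3 forms while C3-H3 breaks; C3 joins Pd5 as part of the bound alkene. At the start C6 stands across Pd5 from P1, at the end the former H3 from P2, and no rearranged form was examined. The system holds a single positive charge overall, and the counterion was left out.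

Given the drawing, the type of step and a note on the start, with no number, the forecaster read the start as an agostic cation, with C3-H3 donating into the vacant site on Pd5 and already stretched. No ligand had to leave and no rotation was needed, so it pictured a short slide of H3 from C3 onto Pd5 and a small barrier. It judged that the strongly donating phosphines made the metal less hungry, but it counted against the end form that H3 landed opposite P2, while the olefin sat comfortably opposite P1. The chloropyrrole on C3 seemed to help by conjugating with the forming olefin and by supporting positive character on C3 in the transition structure, though its bulk beside the phosphines and its twist took some of that gain back. On balance it held the agostic alkyl to be slightly more stable, making the step mildly uphill, with the saddle only just above the end form. It also placed the saddle somewhat late, with Pd5-H3 nearly a full bond and C3-H3 largely broken.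

Now for the calculation, energies first. OrbMol v2 (a neural network potential) supplied both geometries and energies. Those numbers come with a caveat or two worth copying down. OrbMol v2 was fitted to ωB97M-V/def2-TZVPD, and a small network taught at that level on similar steps corrected the electronic energies. The electronic energies contain no zero-point energy, while a hydrogen moves in this step. Counting starts at the first minimum, in gas-phase electronic energy. The step takes a climb of 3.2 kcal/mol to the saddle point. One starting conformer underlies the barrier. The guess of 5.5 kcal/mol for the barrier lay 2.3 kcal/mol too high. Counted from the start, the final form is 1.2 kcal/mol lower. On the end minus the start the forecaster named 3.5 kcal/mol, which is 4.7 kcal/mol too high.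

Geometry next, checked atom by atom. Where does H3 sit at the saddle point? Pd5-H3 is 1.59 Å in the transition state and 1.56 Å after the step. The forecast of 1.62 Å for Pd5-H3 in the transition state ended up 0.03 Å too long. And what about the bond it leaves? Before the step C3-H3 is 1.19 Å, at the transition state 1.68 Å. On C3-H3 at the saddle point the forecaster offered 1.52 Å, which is 0.16 Å too short. How does the metal hold the carbons along the way? Pd5-C3 is 2.33 Å before the step and 2.29 Å at the transition state, and Pd5-C6 goes from 2.03 Å before the step to 2.14 Å at the transition state and to 2.33 Å after the step. And the chain itself? Before the step C6-C3 is 1.49 Å, at the saddle point 1.41 Å, after the step 1.37 Å. What do the phosphines do? Pd5-P2 is 2.26 Å before the step, 2.34 Å in the transition state and 2.38 Å after the step, and at the saddle point Pd5-P1 reads 2.31 Å; it is 2.37 Å before the step and 2.25 Å after the step.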